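Student: Which bonds change in this silyl ketone, and how do I read its barrier?

Tutor: Begin with the groups that stand on the reacting atoms, as drawn: `C[Si:4](C)(C)[CH2:1][C:7](Cc1ncco1)=[O:9]>>C[Si:4](C)(C)[O:9][C:7](Cc1ncco1)=[CH2:1]`. The step drawn here, read from left to right, is a 1,3-shift of a silyl group from carbon to oxygen.

Take the reactant, `C[Si:4](C)(C)[CH2:1][C:7](=[O:9])Cc1ncco1`, one group at a time. It is a ketone, and each of the two groups on its carbonyl carbon, C7, is joined through a methylene carbon. On one of them the methylene carbon is C1, which carries two hydrogens and is bonded to silicon, Si4. Si4 bears three methyl groups in addition to C1, and these three with silicon make up a trimethylsilyl group. The carbonyl oxygen, O9, is doubly bonded to C7 and carries nothing else. Si4 and O9 are linked through C1 and C7, a chain of four atoms, and the reactant has no bond between its two ends.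

The other methylene group on C7 has no label. It joins an oxazole ring at the ring carbon that lies between nitrogen and oxygen. That ring has five atoms: three carbons, one nitrogen and one oxygen. Its other two carbons each bear one hydrogen. The ring, its methylene group and the three methyl groups on silicon keep all their bonds in this step.

The changes lie among Si4, C1, C7 and O9. Si4-O9 forms as a new bond, and Si4-C1 breaks. C1-C7 rises to a double bond, and C7-O9 drops to a single bond. The product, `[CH2:1]=[C:7](Cc1ncco1)[O:9][Si:4](C)(C)C`, is a silyl enol ether: O9 now bears the trimethylsilyl group, and C1 is a terminal methylene end with its two hydrogens.

Counted from the reactant at its lowest located minimum; in this class one molecule passes through the saddle point; all at B3LYP-D3(BJ)/def2-SVP in the gas phase, the geometries and harmonic frequencies too. The energy that vibrations keep at absolute zero, the zero-point energy, differs between starting point and saddle point: that difference is added. In electronic energy 36.2 kcal/mol, with zero-point energy 35.2 kcal/mol: this reaction's correction comes to -1.0 kcal/mol. 135 reactions of the class are counted: their median correction is -1.0 kcal/mol, and four of five run from -1.2 kcal/mol to -0.8 kcal/mol. A margin of 0.2 kcal/mol around the electronic barrier less 1.0 kcal/mol took in at least four in five of these reactions: keep it for a further reaction. For this reaction the median correction gives 35.2 kcal/mol, the computed barrier 35.2 kcal/mol: a gap of 0.0 kcal/mol, inside the margin.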